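Notes on this step, starting from the drawing. The ring in `FC(F)(F)[C:2]1=[N:5][C@@H:8](c2ccncc2)[CH2:1]1` has four atoms. C2 holds the trifluoromethyl group and the double bond to N5, C8 carries a hydrogen and the pyridyl group, and C1 is a plain methylene between C2 and C8. The whole step as drawn is `FC(F)(F)[C:2]1=[N:5][C@@H:8](c2ccncc2)[CH2:1]1>>FC(F)(F)[C:2](/[N:5]=[CH:8]/c1ccncc1)=[CH2:1]`. As drawn, from left to right, this step is a four-electron ring opening of a 1-azetine.

On the product side, C2 still bears the trifluoromethyl group, C8 keeps its hydrogen and pyridyl group, and N5 bridges C2 and C8 in an open chain. None of the substituents moves. As drawn, C1-C8 breaks and no new sigma bond appears anywhere. Then C1-C2 rises to a double bond, N5-C8 rises to a double bond, and C2-N5 drops to a single bond.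

For everything that comes next, the bond orders are of Wiberg's kind, in the IAO basis and the charges are IAO charges, at B3LYP-D3(BJ)/def2-SVP.

How long is the breaking bond at the saddle point, and how far has it gone? Where do the bonds around the rest of the ring stand at that moment? The starting ring has a C1-C8 distance of 1.57 Å at the reactant end of the path. Stretching it gives a C1-C8 distance of 2.10 Å at the transition state. C1-C8 has made 44% of its change in bond order. The saddle point has C1-C8 with a bond order of 0.56. Around the rest of the ring come C1-C2 with a bond order of 1.29, N5-C8 with a bond order of 1.26 and C2-N5 with a bond order of 1.60.

Does charge pile up on either carbon of the breaking bond? The starting ring carries a charge of -0.29 e on C1 at the reactant end of the path and a charge of 0.01 e on C8. Beside these stand a charge of -0.33 e on C1 at the transition state and a charge of 0.04 e on C8.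

Where on the way from ring to chain does this structure lie? This is a central transition state, and along the path the bonds change in one stage.

That leaves the energy: how high is the pass, and where does the step end? Energies are given in free energy (harmonic, 1 atm) at ωB97M-V/def2-TZVP//B3LYP-D3(BJ)/def2-SVP in the gas phase, unless something else is named, and a barrier is counted from the minimum at the reactant end of the path. The ring has to get over a 29.9 kcal/mol barrier in free energy (harmonic, 1 atm) above the minimum at the reactant end of the path at ωB97M-V/def2-TZVP//B3LYP-D3(BJ)/def2-SVP in the gas phase. The step closes on a reaction energy of -7.9 kcal/mol in free energy (harmonic, 1 atm) between the minima at the two ends of the path at ωB97M-V/def2-TZVP//B3LYP-D3(BJ)/def2-SVP in the gas phase.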